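Two bonds have to be made in `[CH:3]#[N+:6][S-:7].COc1ccc(/[N:9]=[CH:1]/C)cc1>>COc1ccc([N:9]2[S:7][N:6]=[CH:3][C@H:1]2C)cc1`: C3-C1 and S7-N9. No bond is cut outright as drawn. C1-N9, the double bond of the imine, drops to a single bond. C3-N6 is drawn triple on the left and double on the right. The left partner carries formal charges, plus on N6 and minus on S7, and the product carries none. C1 holds the methyl group and N9 the methoxyphenyl group on both sides of the arrow. Drawn on the right, the product holds a five-membered ring of two carbons, two nitrogens and one sulfur.

As drawn, from left to right, this step is a 1,3-dipolar cycloaddition of a nitrile sulfide to an imine. This way round is one of two ways in which these two partners could add; calculation alone does not settle which way such partners take in an experiment.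

When someone hands me a barrier, I ask which level stands behind it. The saddle point and the minima on both sides were optimised at B3LYP-D3(BJ)/def2-SVP, and every other level here is a single point on those geometries. How high is the barrier for this step? What number does each single point give on the same structures? And what happens to the energy of the whole step from one level to the next?

For the energies, here the level is B3LYP-D3(BJ)/def2-SVP in the gas phase, energies are told in electronic energy and a barrier is measured from the separated molecules, save where something else is named. The calculation starts us off with a barrier that comes to 9.1 kcal/mol in electronic energy above the separated molecules at B3LYP-D3(BJ)/def2-SVP in the gas phase.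

Four single points stand on those structures. The first brings a barrier that comes to 17.0 kcal/mol in electronic energy above the separated molecules at B3LYP/6-31G(d)//B3LYP-D3(BJ)/def2-SVP in the gas phase. The second brings a barrier that comes to 8.8 kcal/mol in electronic energy above the separated molecules at B3LYP-D3(BJ)/6-31G(d)//B3LYP-D3(BJ)/def2-SVP in the gas phase. Next in line comes a barrier that comes to 15.1 kcal/mol in electronic energy above the separated molecules at M06-2X/6-31G(d)//B3LYP-D3(BJ)/def2-SVP in the gas phase. The last entry is a barrier that comes to 10.6 kcal/mol in electronic energy above the separated molecules at PBE0-D3(BJ)/def2-TZVP//B3LYP-D3(BJ)/def2-SVP in the gas phase.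

Now the two ends of the equation, with the starting materials on one side and the ring on the other. The geometry's own level yields a reaction energy that comes to -27.8 kcal/mol in electronic energy between the separate, relaxed molecules of the two sides at B3LYP-D3(BJ)/def2-SVP in the gas phase. The first single point yields a reaction energy that comes to -19.7 kcal/mol in electronic energy between the separate, relaxed molecules of the two sides at B3LYP/6-31G(d)//B3LYP-D3(BJ)/def2-SVP in the gas phase. From the second comes a reaction energy that comes to -28.3 kcal/mol in electronic energy between the separate, relaxed molecules of the two sides at B3LYP-D3(BJ)/6-31G(d)//B3LYP-D3(BJ)/def2-SVP in the gas phase. The third stands at a reaction energy that comes to -32.5 kcal/mol in electronic energy between the separate, relaxed molecules of the two sides at M06-2X/6-31G(d)//B3LYP-D3(BJ)/def2-SVP in the gas phase. The fourth stands at a reaction energy that comes to -36.3 kcal/mol in electronic energy between the separate, relaxed molecules of the two sides at PBE0-D3(BJ)/def2-TZVP//B3LYP-D3(BJ)/def2-SVP in the gas phase.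

Back to the barrier, and to the gap between each single point and the geometry's own level, taken in the same order. For the first single point, with B3LYP-D3(BJ)/def2-SVP as the reference, B3LYP/6-31G(d)//B3LYP-D3(BJ)/def2-SVP gives a barrier, counted from the separated molecules, that is 7.9 kcal/mol higher, in electronic energy in the gas phase. For the second, with B3LYP-D3(BJ)/def2-SVP as the reference, B3LYP-D3(BJ)/6-31G(d)//B3LYP-D3(BJ)/def2-SVP moves the barrier, counted from the separated molecules, by no more than 0.3 kcal/mol, in electronic energy in the gas phase: the two values count as about the same. For the third, with B3LYP-D3(BJ)/def2-SVP as the reference, M06-2X/6-31G(d)//B3LYP-D3(BJ)/def2-SVP gives a barrier, counted from the separated molecules, that is 6.0 kcal/mol higher, in electronic energy in the gas phase. And for the fourth, with B3LYP-D3(BJ)/def2-SVP as the reference, PBE0-D3(BJ)/def2-TZVP//B3LYP-D3(BJ)/def2-SVP gives a barrier, counted from the separated molecules, that is 1.5 kcal/mol higher, in electronic energy in the gas phase.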